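The forecaster could see the drawn structures, the bonds that change, and the method to be used. It could see no energy, no length and no bond order from the calculation.

What do the structures say? The reactant is `C=[CH:5][CH:3](N)[C:8](=C)[C:2](C)=[CH2:9]`. It falls apart into `C=[C:8]=[C:2](C)[CH3:9]` and `C=[C:5]=[CH:3]N`. H5 starts on C5, a vinylic carbon, and ends on C9, a terminal methylene carbon. The bond C9-H5 forms, H5-C5 breaks, and C8-C3 breaks. C3 carries the amino group and C2 carries a methyl group. Each fragment ends with two cumulated double bonds. The reacting atoms form a ring of six atoms at the saddle point.

How high did the barrier look from there? The forecaster reasoned that the hydrogen to be moved is vinylic and strongly bound. It reasoned that a carbon-carbon single bond would be traded for cumulated double bonds, and that this exchange should cost energy. The amino group on C3 was expected to loosen the bond to C8 and to bring the barrier down somewhat. The methyl group on C2 was expected to help the other fragment slightly. The forecaster judged that neither group would change the main cost.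

Where would the saddle point lie? The forecaster argued that the products should stand above the reactant, so the transition state should look like them. It expected the hydrogen to sit closer to C9 than to C5.

Now the geometry of the optimised saddle point, beginning with the new bond to hydrogen. The structure has C9-H5 measuring 1.42 Å at the transition state, against C9-H5 measuring 1.10 Å at the product end of the path. The blind forecast of 1.33 Å for C9-H5 at the transition state is 0.09 Å shorter than the calculated value and counts as a hit.

The bond that gives the hydrogen up comes next. It starts with H5-C5 measuring 1.09 Å at the reactant end of the path, and the saddle point shows H5-C5 measuring 1.34 Å at the transition state. For this distance, the forecast of 1.43 Å for H5-C5 is 0.09 Å longer than the calculated value and counts as a hit. Even so, the guess that the hydrogen would sit closer to C9 than to C5 does not hold: at the saddle point it is closer to C5.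

What of the carbon-carbon bond? The calculation finds C8-C3 measuring 1.54 Å at the reactant end of the path and C8-C3 measuring 2.62 Å at the transition state.

How far has each bond come? A word on the measures: the bond orders are of Wiberg's kind, in the IAO basis and the charges are IAO charges, at B3LYP-D3(BJ)/def2-SVP. C9-H5 has made 45% of its change in bond order at the transition state, and H5-C5 has made 48% of its change in bond order. C8-C3 has made 80% of its change in bond order. On average the three forming and breaking bonds stand at 58% of their change in bond order. On the place of the saddle point along the path, the blind forecast that the transition state would be late does not hold: the saddle point is central.

The energy remains. The convention is this: unless something else is named, an energy here is an electronic energy at ωB97M-V/def2-TZVP on geometries from B3LYP-D3(BJ)/def2-SVP in the gas phase, and a barrier is counted from the minimum at the reactant end of the path. The climb to the saddle point comes out as a barrier of 79.1 kcal/mol in electronic energy above the minimum at the reactant end of the path at ωB97M-V/def2-TZVP//B3LYP-D3(BJ)/def2-SVP in the gas phase. The blind forecast of 43.0 kcal/mol for the barrier in electronic energy above the minimum at the reactant end of the path at ωB97M-V/def2-TZVP//B3LYP-D3(BJ)/def2-SVP in the gas phase lies 36.1 kcal/mol under the calculated value.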